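Start with the groups on the reacting atoms, as the reaction draws them: `COC(=O)C[N+:7](=[CH2:9])[O-:2].COC[N:3]=[CH2:4]>>COC[N:3]1[O:2][N:7](CC(=O)OC)[CH2:9][CH2:4]1`. The step drawn here, read from left to right, is a 1,3-dipolar cycloaddition of a nitrone to an imine. This way round is one of two ways in which these two partners could add; calculation alone does not settle which way such partners take in an experiment. What does the nitrone `[CH2:9]=[N+:7]([O-:2])CC(=O)OC` carry at its reacting atoms? N7 bears a formal positive charge and O2 a formal negative charge, and C9 is a methylene end, double-bonded to N7. N7 also carries a methylene group that leads on to the methyl ester group. And the imine `[CH2:4]=[N:3]COC`? Its C4 is a methylene end as well, double-bonded to N3, and N3 carries the methoxymethyl group. Which bonds change, then? C9-C4 forms and joins the two methylene ends. O2-N3 forms and joins the oxygen of the nitrone to the nitrogen of the imine. C9-N7 drops to a single bond, and C4-N3 drops to a single bond. The product `COC[N:3]1[CH2:4][CH2:9][N:7](CC(=O)OC)[O:2]1` has a new five-membered ring, in which O2 stands between the two neutral nitrogens N3 and N7, and C9 and C4 are methylene groups bonded to each other. Electronic energies in the gas phase, barriers from the separated molecules; both levels on geometries from B3LYP-D3(BJ)/def2-SVP. This step's numbers are for its endo transition state. This step's barrier reads 21.3 kcal/mol at M06-2X/def2-TZVP and 19.7 kcal/mol at ωB97M-V/def2-TZVP, a move by -1.6 kcal/mol. The median move among 65 steps of its class computed alike is -0.7 kcal/mol; eight of ten moves range from -1.1 kcal/mol to -0.3 kcal/mol: this step lies under the lower end of that span. For a next step of this class computed alike, add the class's median to its barrier at M06-2X/def2-TZVP and allow 0.4 kcal/mol either way for the barrier at ωB97M-V/def2-TZVP: among the steps counted the allowance covered eight of ten or more. Left as they are, this step's two barriers are 1.6 kcal/mol apart; the class's median added gives a sum of 20.6 kcal/mol, 0.9 kcal/mol away: outside the allowance. This step does not belong to the 65 steps counted.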